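Let us put the reactant on the board, `C#C[C:8]#[C:6][C@H:4]1CO1`, and read off what sits around the reacting atoms. C4 is a carbon of the three-membered oxirane ring: it carries the ring oxygen, the ring methylene, the hydrogen H4, and the carbon C6. C6 is triply bonded to C8, and beyond C8 a second, terminal triple bond completes the chain. The product is `[CH+]=C=[C-:8]/[CH:6]=[C:4]1/CO1`. The ring is still closed there and the oxygen keeps both of its bonds. What moves is H4, which goes from one carbon to its direct neighbour. C4-H4 breaks. C6-H4 forms. C6-C4 rises to a double bond outside the ring, and as drawn C6-C8 drops from a triple to a single bond and the chain beyond it ends up cumulated, with a negative formal charge on C8 and a positive one on the terminal carbon. C4, C6 and H4 make up a ring of three atoms at the transition state.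

What would one expect from the drawings alone? The forecaster reasoned that the oxirane carbon would be reluctant to take on an exocyclic double bond. It reasoned that the linear carbon C6 would have to bend to receive the hydrogen, and that the cumulated chain would only partly pay this back by spreading the separated charges. The forecaster concluded that the product should lie well above the reactant and that the transition state should therefore be late. It expected C4-H4 to stretch before C6-H4 is built up. The forecaster pictured a single bridged arrangement, so the path should run in one stage. It expected an expensive shift and put its figure for the barrier accordingly.

Now we walk along the path, and we need two conventions before any number goes on the board. On energies, barriers are counted from the minimum at the reactant end of the path; unless something else is named they are given in electronic energy, in the gas phase, at B3LYP-D3(BJ)/def2-SVP. On the bonds, bond orders are Wiberg bond orders in the IAO basis.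

We start near the reactant end and look at where H4 stands between its two carbons: at 7% of the stretch of the path in which the bonds change the electronic energy at B3LYP-D3(BJ)/def2-SVP in the gas phase is 37.3 kcal/mol above the minimum at the reactant end of the path, with C6-H4 at 1.76 Å (bond order 0.03), C4-H4 at 1.13 Å (0.82).

Next we go to the region of the summit and look at the same two distances again. Where is the top? The calculation says that the transition state lies at 48% of the stretch of the path in which the bonds change. Just beyond it, at 51% of the stretch of the path in which the bonds change the electronic energy at B3LYP-D3(BJ)/def2-SVP in the gas phase is 75.1 kcal/mol above the minimum at the reactant end of the path, with C6-H4 at 1.22 Å (bond order 0.55), C4-H4 at 1.55 Å (0.29).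

How high is the climb? The calculation gives a barrier of 75.2 kcal/mol in electronic energy above the minimum at the reactant end of the path at B3LYP-D3(BJ)/def2-SVP in the gas phase. Beside it stands a barrier of 79.5 kcal/mol in electronic energy above the minimum at the reactant end of the path at ωB97M-V/def2-TZVP//B3LYP-D3(BJ)/def2-SVP in the gas phase. Against the first of those figures, the blind forecast of 62.0 kcal/mol for the barrier in electronic energy above the minimum at the reactant end of the path at B3LYP-D3(BJ)/def2-SVP in the gas phase came out 13.2 kcal/mol too low.

Three questions are left on the board. On the position of the summit, the blind forecast that the transition state would be late holds: judged by how far the bond changes have come, the transition state is late. On the profile of the path, the forecast that the path would run in one stage holds: the path runs in one stage. On the sequence of the two bonds to H4, the forecast that C4-H4 would change before C6-H4 along the path stays open: the calculation does not settle it.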